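Two bonds define this step, read from the labelled drawing `c1c(C(/C=C/c2[c:1](nc3ccc(OC)cc3c2)[O-:8])=O)ccc(C)c1.[CH3:3][Br:2]>>c1c2c(cc([c:1](n2)[O:8][CH3:3])/C=C/C(c2ccc(cc2)C)=O)cc(OC)c1.[Br-:2]`: O8-C3 forms and C3-Br2 breaks. In kind, the step is an SN2 attack on an alkyl halide by an aryloxide. O8 is the anionic oxygen on C1, a ring carbon joined to the ring nitrogen and to the ring carbon that carries the unsaturated ketone chain. C3 is a methyl carbon, bonded to three hydrogens and Br2. The ring system also bears a methoxy group, and the ketone carbon bears a methyl-substituted phenyl ring; neither group stands on a reacting atom. In the products, O8 carries C3 as a methoxy group, and Br2 is a bromide anion. What angle do O8, C3 and Br2 make at the saddle point, and how long are the two bonds there? The bromomethane has a C3-Br2 length of 1.97 Å at the reactant end. The saddle point has O8-C3-Br2 at 176° at the transition state, with lengths of 2.01 Å for O8-C3 and 2.38 Å for C3-Br2 in the transition structure. The product has O8-C3 of length 1.45 Å in the path's last minimum. Throughout, Wiberg bond orders and charges were computed with GFN2-xTB. The drawn structures show C1-O8 as a single bond on both sides, which leaves open what its bond order is at the transition state. How far has each bond changed there? The calculation yields an O8-C3 bond order of 0.32 in the transition state and a C3-Br2 bond order of 0.57, with a C1-O8 bond order of 1.40. Which partner gives electrons? In the calculation, the substrate has given up charge at the transition state, and the bromomethane has taken up charge at the transition state. How high is the step? Behind both geometries and energies stands a neural network potential named OrbMol v2. Throughout, gas-phase free energy (Grimme's treatment of low modes, at 298 K and 1 atm) is meant, measured from the complex of both partners, unless said otherwise. This step has a barrier that comes to 15.3 kcal/mol. One initial conformer underlies the barrier. The potential was built to copy ωB97M-V with def2-TZVPD.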